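What sits at the reacting atoms in `Clc1cccc([C:5]2=[CH:7][CH:2]=[CH:3][CH2:4][S:6]2)c1>>Clc1cccc([C:5](/[CH:7]=[CH:2]\[CH:3]=[CH2:4])=[S:6])c1`? Sulfur S6 has two ring neighbours, the methylene carbon C4 and the carbon C5. C5 also carries the aryl ring, whose chlorine stands meta to the attachment at C5. C4 bears two hydrogens, and C3, C2 and C7 bear one hydrogen each.

As drawn, from left to right, this step is a six-electron ring opening of a 2H-thiopyran, in which the bond from sulfur to the saturated ring carbon breaks, to an open-chain thiocarbonyl compound with a cis middle double bond.

Which bonds change between the labelled atoms? S6-C4 breaks, and the six-membered ring opens there. S6-C5 rises to a double bond. C7-C5 drops to a single bond, C2-C7 rises to a double bond, C3-C2 drops to a single bond, and C4-C3 rises to a double bond.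

What is new in the product `[CH2:4]=[CH:3]/[CH:2]=[CH:7]\[C:5](=[S:6])c1cccc(Cl)c1`? C5 is now a thiocarbonyl carbon, bonded to S6, the aryl ring and C7. S6 is bonded to C5 alone, and C4 is a methylene end of the chain, bonded to C3 by its double bond.

Barriers from the reactant at its lowest located minimum, in electronic energy, in the gas phase, on geometries optimised at B3LYP-D3(BJ)/def2-SVP.

The barrier of this step: 26.6 kcal/mol at B3LYP-D3(BJ)/def2-SVP; 33.8 kcal/mol at ωB97M-V/def2-TZVP; the move, +7.2 kcal/mol. That move has a median of +8.0 kcal/mol in its class (290 steps computed alike) and runs from +7.2 kcal/mol to +8.5 kcal/mol in eight of ten: this step lies at the lower edge of that span. Take what B3LYP-D3(BJ)/def2-SVP gives for the barrier of a next step computed alike, add the class's median, and the result estimates the ωB97M-V/def2-TZVP barrier within an allowance of 0.8 kcal/mol: eight of ten or more of the counted steps lay inside. Left as it stands, this step's 26.6 kcal/mol at B3LYP-D3(BJ)/def2-SVP lies 7.2 kcal/mol from its barrier at ωB97M-V/def2-TZVP; counting the median in, the sum is 34.6 kcal/mol, the distance 0.8 kcal/mol: within the allowance. This step is itself among the 290 steps counted.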